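`C=C/[CH:7]=[N+:2](/C)[O-:8].N#CC[C:3]#[CH:1]>>C=C[C@H:7]1[N:2](C)[O:8][CH:1]=[C:3]1CC#N`

`C/[N+:2]([O-:8])=[CH:7]/C1CC1.N#CC[C:3]#[CH:1]>>C[N:2]1[O:8][CH:1]=[C:3](CC#N)[C@@H:7]1C1CC1`

Taken from left to right as drawn, the one reaction is a 1,3-dipolar cycloaddition of a nitrone to an alkyne and so is the other.

Same in both: the left-hand side is two molecules, and one of them, the alkyne, is identical, with C1 at its terminal end and a cyanomethyl group on C3. The other is a nitrone in each case, with C7 double-bonded to N2, and N2 carrying a methyl group and O8. Formal charges there: plus on N2, minus on O8. The right-hand side of each reaction is one molecule, holding a ring of five atoms that runs C7, N2, O8, C1, C3 and back to C7. For both members, the new bonds are C7-C3 and O8-C1. The C7-N2 double bond drops to a single bond. The C3-C1 triple bond drops to a double bond. The formal charges on N2 and O8 are gone on the right-hand side. The one thing changed between the members is the group on C7: a vinyl group in the vinyl member, a cyclopropyl group in the cyclopropyl member. On each side it sits directly on an atom whose bonds change: on the left C7 is the nitrone carbon, with one hydrogen, and on the right it is a ring carbon between N2 and C3.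

Reaction energies are ranked with their signs, the more negative being the lower, and not ranked at 1.0 kcal/mol or less apart; for both members the reaction energy is taken between the separate, relaxed molecules of the two sides, right-hand side less left-hand side; the four numbers rest on the structures optimised in the gas phase; what is compared throughout is the electronic reaction energy at B3LYP-D3(BJ)/def2-SVP.

The vinyl member has a reaction energy of -46.2 kcal/mol in the gas phase, the cyclopropyl member one of -52.5 kcal/mol; the cyclopropyl member's reaction energy is the lower of the two, by 6.3 kcal/mol.

The vinyl member's reaction energy in a conductor-like polarizable continuum model of toluene amounts to -43.2 kcal/mol, the cyclopropyl member's to -49.1 kcal/mol; the difference comes to 5.9 kcal/mol, and the lower value belongs to the cyclopropyl member.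

The difference, the cyclopropyl member's reaction energy less the vinyl member's, is itself a reaction energy: that of a formal exchange, the cyclopropyl member's reaction run forwards and the vinyl member's run backwards.

Between the gas phase and the conductor-like model of toluene the shifts in reaction energy are +3.0 kcal/mol for the vinyl member, +3.4 kcal/mol for the cyclopropyl member; with its sign, the difference is -6.3 kcal/mol before and -5.9 kcal/mol after the change, 0.4 kcal/mol apart.

In this class, where 301 pairs of 307 reactions are counted, a pair's difference changes by a median of 0.2 kcal/mol, against 2.9 kcal/mol for a reaction energy alone, both as sizes; in eight pairs out of ten the change is 0.5 kcal/mol or less; a lower member can be named in the gas phase in 193 pairs: in the conductor-like model of toluene the same member is lower in 183, the other in none, and the call is too close in 10; this pair was itself counted.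

Looking ahead to the next pair of this class, the difference in the gas phase serves as the estimate in the conductor-like model of toluene, to within 0.5 kcal/mol eight times out of ten; the lower member stays the lower in 183 of 193 pairs that can be ranked; single reaction energies are shifted at least twice as much, 2.9 kcal/mol against 0.2 kcal/mol in the median; what is measured is the change of medium, not the error of the continuum model.

Carried over unchanged, this pair's difference would be off by 0.4 kcal/mol, within the 0.5 kcal/mol allowed; in the gas phase as in the conductor-like model of toluene, the lower reaction energy belongs to the cyclopropyl member.

How often such an estimate holds was counted on some computed cases of the class; for further cases it may hold less often.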